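`O=[C:5]=[CH2:7].C[Si](C)(C)[C:2]#[CH:4]`

Groups on the reacting atoms, as drawn: C2 carries a trimethylsilyl group, C4 carries one hydrogen, C5 carries the oxygen, and C7 carries two hydrogens, all in `O=[C:5]=[CH2:7].C[Si](C)(C)[C:2]#[CH:4]>>C[Si](C)(C)[C:2]1=[CH:4][CH2:7][C:5]1=O`. The step drawn here, read from left to right, is a [2+2] cycloaddition of a ketene with an alkyne to a cyclobutenone.

Note to self, take the partners one at a time. The ketene has nothing on it except those hydrogens and its oxygen: C7 is a plain methylene end, double-bonded to C5, and C5 is also double-bonded to the oxygen, so C5 sits between two double bonds and bears no hydrogen. The alkyne is a terminal one: C4 is the end carbon with its hydrogen, and C2 is triple-bonded to C4 and singly bonded to silicon. The silicon carries three methyl groups, and nothing changes at them as drawn. Neither partner has a ring.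

Now the pairing, which is easy to get backwards when rereading this. The methylene end of the ketene meets the hydrogen-bearing end of the alkyne: C7-C4 forms. The carbonyl carbon of the ketene meets the silicon-bearing end of the alkyne: C5-C2 forms. Those are the two new bonds, both drawn as single bonds. C7-C5 drops to a single bond. C2-C4 starts as a triple bond and stands as a double bond in the product. Nothing breaks outright, since each of these two pairs of atoms stays bonded. No hydrogen changes its carbon, and the carbon-oxygen double bond is drawn double on both sides.

The product has one new four-membered ring, whose carbon-carbon double bond carries the silyl group at one end and a hydrogen at the other. The ketone carbon stands beside the silyl-bearing carbon, and the ring methylene stands beside the hydrogen-bearing one.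

In this class two molecules meet at the saddle point; level, geometries and harmonic frequencies: B3LYP-D3(BJ)/def2-SVP; ideal gases, 298.15 K, 1 atm each; barriers count from the separated molecules. Added here are the changes in zero-point energy and thermal enthalpy and the entropy term, which is minus the temperature times the change in entropy. The barrier goes from 23.5 kcal/mol in electronic energy to 36.1 kcal/mol in free energy: by +12.6 kcal/mol. By itself the entropy term is +11.7 kcal/mol: two molecules that moved freely are one unit at the saddle point, and that motion is now vibration. Over 70 counted reactions of the class: a median of +11.9 kcal/mol, +10.2 kcal/mol to +13.6 kcal/mol for four in five; here it lies inside that range. Adding 11.9 kcal/mol to the electronic barrier of each of these reactions gave the one in free energy to within 1.7 kcal/mol in at least four cases in five: the margin to keep. 23.5 kcal/mol plus 11.9 kcal/mol makes 35.4 kcal/mol; computed: 36.1 kcal/mol; the gap, 0.7 kcal/mol, lies inside the margin.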